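Bonds first, straight from the drawing: `C[SiH:9](C)[CH2:6]/[CH:2]=[CH:1]/c1ccncc1>>C[SiH:9](C)[C@H:1](c1ccncc1)[CH:2]=[CH2:6]`. Si9-C1 forms and Si9-C6 breaks, one bond made and one lost at silicon. In the reactant, silicon carries two methyl groups and a hydrogen and sits on the methylene carbon C6. C6 is joined to C2, C2 is double-bonded to C1, and C1 carries the pyridine ring. In the product, silicon sits on C1, the carbon that also holds the ring. C2-C1 drops to a single bond, and C6-C2 rises to a double bond, which leaves C6 as the terminal carbon of a vinyl group. Silicon has travelled from one end of the three-carbon chain to the other.

As drawn, from left to right, this step is a 1,3-silyl shift of an allylsilane.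

Open questions for this saddle point. How high is it above the reactant? Does that height move when the energy comes from another functional or basis set on the same structures? Does it move with a continuum solvent around the molecule? And where does the product end up relative to the reactant? Note to self: whenever I write "the barrier" here, say which number I mean.

The convention for these notes: the level is ωB97M-V/def2-TZVP//B3LYP-D3(BJ)/def2-SVP in the gas phase, the energies are given in electronic energy and a barrier is counted from the reactant at its lowest located minimum, unless something else is named. On that footing the step has to cross a 46.5 kcal/mol barrier at ωB97M-V/def2-TZVP//B3LYP-D3(BJ)/def2-SVP in the gas phase, in electronic energy, above the reactant at its lowest located minimum.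

Now keep the structures and vary the energy method: one set of structures, the saddle point and the minima on both sides as optimised at B3LYP-D3(BJ)/def2-SVP, gives a barrier in electronic energy above the reactant at its lowest located minimum in the gas phase of 46.8 kcal/mol at B3LYP-D3(BJ)/def2-SVP, 47.2 kcal/mol at B3LYP-D3(BJ)/6-31G(d), 45.0 kcal/mol at PBE0-D3(BJ)/def2-SVP and 46.5 kcal/mol at ωB97M-V/def2-TZVP. Each shift below is taken against the level used for the geometry. Keeping the functional and changing the basis set, in electronic energy in the gas phase, the change from B3LYP-D3(BJ)/def2-SVP to B3LYP-D3(BJ)/6-31G(d)//B3LYP-D3(BJ)/def2-SVP moves the barrier, counted from the reactant at its lowest located minimum, by 0.4 kcal/mol: the two values count as about the same. Keeping the basis set and changing the functional, in electronic energy in the gas phase, the change from B3LYP-D3(BJ)/def2-SVP to PBE0-D3(BJ)/def2-SVP//B3LYP-D3(BJ)/def2-SVP lowers the barrier, counted from the reactant at its lowest located minimum, by 1.8 kcal/mol.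

Solvent next, three continuum cases. Going from the gas phase to a conductor-like polarizable continuum model of acetonitrile at B3LYP-D3(BJ)/def2-SVP, in electronic energy, lowers the barrier, counted from the reactant at its lowest located minimum, by 2.0 kcal/mol. The second model, same solvent: going from the gas phase to the SMD (solvation model based on density) continuum model of acetonitrile at B3LYP-D3(BJ)/def2-SVP, in electronic energy, lowers the barrier, counted from the reactant at its lowest located minimum, by 1.8 kcal/mol. The third case, a different solvent: going from the gas phase to the SMD (solvation model based on density) continuum model of toluene at B3LYP-D3(BJ)/def2-SVP, in electronic energy, moves the barrier, counted from the reactant at its lowest located minimum, by 0.3 kcal/mol: the two values count as about the same.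

Now the far end of the path, at the product.

The step has a 5.2 kcal/mol reaction energy at B3LYP-D3(BJ)/def2-SVP in the gas phase, in electronic energy, between the minima at the two ends of the path.

The calculation gives a 3.6 kcal/mol reaction energy at ωB97M-V/def2-TZVP//B3LYP-D3(BJ)/def2-SVP in the gas phase, in electronic energy, between the minima at the two ends of the path.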